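`CC(C)[c:8]1[cH:5][c:3](N)[n:9][nH:6]1`

Which bonds have to be made and broken among C3, C5, C8, N6 and N9? Here is the step as drawn: `CC(C)[c:8]1[cH:5][c:3](N)[n:9][nH:6]1>>CC(C)[C:8]12[N:9]([C:3](N)=[CH:5]1)[NH:6]2`. A carbon-nitrogen bond forms, an aromatic carbon-carbon bond becomes a double bond, an aromatic carbon-carbon bond becomes a single bond, two aromatic carbon-nitrogen bonds become single bonds and an aromatic nitrogen-nitrogen bond becomes a single bond: this step and the other members of its class, steps that start from one molecule, taken from two public data sets and computed anew, share this pattern of bonds. Membership goes by the changing bonds and by which of them share an atom, not by what else the molecule bears; the largest member has 10 non-hydrogen atoms. What is the reactant? It is a pyrazole, one five-membered aromatic ring that you walk from C8 to C5, C3, N9 and N6 and back to C8, with its two nitrogens side by side. What sits at the reacting atoms? C8 bears the isopropyl group, C5 a hydrogen, C3 the amino group and N6 a hydrogen, and N9 carries no hydrogen. C8 and N9 are both ring neighbours of N6. Which bond is new? C8-N9 forms, straight across the ring. What happens to the ring bonds? C8-C5 drops to a single bond, N6-C8 drops to a single bond and C3-N9 drops to a single bond, while C3-C5 rises to a double bond. And the product, an isomer of the reactant? It is bicyclic: a three-membered ring of C8, N6 and N9 and a four-membered ring of C8, C5, C3 and N9 share the new bond. C8 now bears the isopropyl group, C5, N6 and N9, and N9 bears C3, C8 and N6. Barriers from the minimum at the reactant end of the path, in electronic energy, in the gas phase, on geometries optimised at B3LYP-D3(BJ)/def2-SVP. Between M06-2X/def2-TZVP and ωB97M-V/def2-TZVP this step's barrier moves by -1.9 kcal/mol: from 95.8 kcal/mol to 93.9 kcal/mol. Of its class 55 steps are computed alike: for them that move has a median of -2.1 kcal/mol, and eight of ten lie between -2.4 kcal/mol and -1.7 kcal/mol: this step lies inside that span. The barrier at ωB97M-V/def2-TZVP of a next step computed alike is estimated by its barrier at M06-2X/def2-TZVP with the class's median added, give or take 0.4 kcal/mol: the sum lay that near in eight of ten or more of the steps counted. Taken as it is, this step's barrier at M06-2X/def2-TZVP misses the one at ωB97M-V/def2-TZVP by 1.9 kcal/mol; once the median is added the distance is 0.2 kcal/mol (the sum: 93.7 kcal/mol): within the allowance. This step is one of the 55 steps counted.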